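The forecaster's first thought was of a shift of one carbon between two neighbours. In the reactant `[H]/N=[C:7](/C/C(CO)=N\[H])[O:5][C-:9]=[NH2+:4]` the oxygen O5 joins C7 to C9. C9 is drawn with a formal negative charge next to the positively charged N4, and C7 carries a double bond to an imine nitrogen. In the product `[H]/N=[C:7](/C/C(CO)=N\[H])[C:9](=[O:5])[NH2:4]` C7 is bonded to C9, the C9-N4 double bond has become a single bond, and O5 is the doubly bonded oxygen of a primary amide. So C9-C7 forms and C7-O5 breaks, and the three atoms C7, O5 and C9 make up the ring of the transition state.

How would the atoms move? The forecaster reasoned that C9 should act as the nucleophile and C7 as the electrophile. It pictured the lone pair on C9 swinging toward C7 through a bridged arrangement, and it thought that O5 would then slide off C7.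

How high would the climb be? The forecaster argued that the amino nitrogen should steady the carbon C9 by lending its lone pair, which would make the climb harder. It reasoned that the imine system at C7 could take up electron density in the bridged geometry, which would make the climb easier. The forecaster weighed one against the other to arrive at its value for the barrier.

Where on the path would the saddle point lie? The forecaster expected a large release of energy, since a carbene-like centre would be traded for an amide and a carbon-carbon single bond. It concluded that the transition state should therefore be early. The new bond was expected to be still long there, and the old bond was expected to be stretched only a little.

What geometry does the calculation give? The saddle point has a single imaginary frequency of 485i cm-1, and its distances are 1.70 Å for C9-C7 and 1.55 Å for C7-O5 at the transition state. For reference, the path starts with a C7-O5 distance of 1.38 Å at the reactant end of the path and finishes with a C9-C7 distance of 1.52 Å at the product end of the path.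

How far have the two bonds changed? A convention comes in here: by bond order is meant the Wiberg bond order in the IAO basis, by charge the IAO charge, at B3LYP-D3(BJ)/def2-SVP. The calculation gives C9-C7 with a bond order of 0.56 at the transition state and C7-O5 with a bond order of 0.65. In terms of progress, C9-C7 has made 61% of its change in bond order, while C7-O5 has made 37% of its change in bond order. As to the course of the path, along the path the bonds change in one stage.

What of the energies? For these, the level is ωB97M-V/def2-TZVP//B3LYP-D3(BJ)/def2-SVP in the gas phase and the energies are given in electronic energy, unless something else is named; a barrier is counted from the minimum at the reactant end of the path. The calculation gives a barrier of 28.9 kcal/mol in electronic energy above the minimum at the reactant end of the path at ωB97M-V/def2-TZVP//B3LYP-D3(BJ)/def2-SVP in the gas phase. The step ends with a reaction energy of -39.4 kcal/mol in electronic energy between the minima at the two ends of the path at ωB97M-V/def2-TZVP//B3LYP-D3(BJ)/def2-SVP in the gas phase.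

Now the verdicts, item by item. On the barrier: the blind forecast of 23.0 kcal/mol for the barrier in electronic energy above the minimum at the reactant end of the path at ωB97M-V/def2-TZVP//B3LYP-D3(BJ)/def2-SVP in the gas phase came out 5.9 kcal/mol too low. On the place of the saddle point along the path: the blind forecast that the transition state would be early does not hold: the transition state is central. On the forming bond: the blind forecast of 1.98 Å for C9-C7 at the transition state came out 0.28 Å too long. On the breaking bond: the forecast of 1.76 Å for C7-O5 came out 0.21 Å too long.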